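The question is what happens to the barrier of the rearrangement `C[C:3]([O:1][C@H:4](C(N)=O)[CH:9]=[CH2:7])=[CH2:2]>>C[C:3](=[O:1])[CH2:2][CH2:7]/[CH:9]=[CH:4]/C(N)=O` when the carbamoyl group on C4 is exchanged for a 2-furyl group, as in `C[C:3]([O:1][C@H:4](c1ccco1)[CH:9]=[CH2:7])=[CH2:2]>>C[C:3](=[O:1])[CH2:2][CH2:7]/[CH:9]=[CH:4]/c1ccco1`.

As drawn, the carbamoyl member `[CH2:7]=[CH:9][C@H:4]([O:1][C:3](=[CH2:2])C)C(N)=O` and the 2-furyl member `[CH2:7]=[CH:9][C@H:4]([O:1][C:3](=[CH2:2])C)c1ccco1` share everything but that one group. It stands directly on C4, an atom of the reacting ring that loses a bond: O1-C4 breaks. C4 is also joined to C9, a vinyl carbon whose methylene end is C7. On the other side of O1, C3 bears a methyl group and the methylene end C2. C2-C7 forms, and at the transition state the reacting atoms make a ring of six atoms, a chair in both members. In the drawn products C3-O1 and C4-C9 are double bonds, while C2-C3 and C9-C7 are single bonds, so the varied group ends up on a carbon of the new alkene.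

The forecaster reasoned that C4 should carry a partial positive charge at the transition state and should gain double-bond character toward C9. The forecaster expected the 2-furyl ring to feed electron density into C4 and to conjugate with the forming C4-C9 double bond. The forecaster thought that this gain in conjugation would appear only at the transition state. The forecaster expected the carbamoyl group to withdraw electron density from C4 and to make O1-C4 harder to stretch. The forecaster concluded that the 2-furyl member would have the lower barrier, and it guessed a figure for the gap.

Barriers are counted from the reactant at its lowest located minimum; unless something else is named they are given in electronic energy, in the gas phase, at ωB97M-V/def2-TZVP//B3LYP-D3(BJ)/def2-SVP. On the direction, the blind forecast that the 2-furyl member would have the lower barrier holds: the barrier in electronic energy above the reactant at its lowest located minimum at ωB97M-V/def2-TZVP//B3LYP-D3(BJ)/def2-SVP in the gas phase for the carbamoyl member, 30.6 kcal/mol, is higher than that for the 2-furyl member, 28.6 kcal/mol. The blind forecast of 3.0 kcal/mol for the gap by which the 2-furyl member would lie below the other, both barriers taken in electronic energy above the reactant at its lowest located minimum at ωB97M-V/def2-TZVP//B3LYP-D3(BJ)/def2-SVP in the gas phase, came out 1.0 kcal/mol too large, which counts as a hit. For the effect of the exchange itself, the barrier in electronic energy above the reactant at its lowest located minimum at ωB97M-V/def2-TZVP//B3LYP-D3(BJ)/def2-SVP in the gas phase of the carbamoyl member lies 2.0 kcal/mol above that of the 2-furyl member.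

Now the transition states. By bond order is meant the Wiberg bond order in the IAO basis, at B3LYP-D3(BJ)/def2-SVP. The group sits on C4. The bond to ask about now is O1-C4, then C2-C7. For these two bonds in the calculation, the two members are about the same in the mean share of their change in bond order that the two forming and breaking bonds have made, the share of its change in bond order that C2-C7 has made and the share of its change in bond order that O1-C4 has made, all at the transition state. Within each member, at the transition state of the 2-furyl member, O1-C4 is further along than C2-C7, and at the transition state of the carbamoyl member, O1-C4 is further along than C2-C7. As to the place on the path, the transition state is early in both members.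

How evenly do the bonds change? The synchronicity at the transition state of the 2-furyl member, 0.56, is smaller than that at the transition state of the carbamoyl member, 0.66.

Where does the step end? The reaction energy in electronic energy between the separate, relaxed molecules of the two sides at ωB97M-V/def2-TZVP//B3LYP-D3(BJ)/def2-SVP in the gas phase for the carbamoyl member, -22.1 kcal/mol, is higher than that for the 2-furyl member, -25.0 kcal/mol.

Finally, for the two barriers, the barrier in electronic energy above the reactant at its lowest located minimum at B3LYP-D3(BJ)/def2-SVP in the gas phase for the 2-furyl member, 21.2 kcal/mol, is lower than that for the carbamoyl member, 23.9 kcal/mol.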